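Start with what sits on the reacting atoms. The first partner, `Fc1ccc([C:1]#[N+:9][O-:7])cc1`, is a nitrile oxide: C1 carries the para-fluorophenyl ring and is triply bonded to N9, which bears a formal positive charge, and O7 on the other side of N9 bears the formal negative charge. The second partner, `C/[CH:3]=[CH:5]/C=O`, is an alkene whose two carbons are dressed differently. C3 carries a methyl group and C5 carries the aldehyde group, with the two groups on opposite sides of the double bond.

The product is `C[C@H:3]1[O:7][N:9]=[C:1](c2ccc(F)cc2)[C@@H:5]1C=O`. Reading it against the starting materials, C1-C5 forms and O7-C3 forms. The aryl-bearing carbon ends up next to the carbon with the aldehyde group, and the oxygen ends up on the carbon with the methyl group. C1-N9 drops to a double bond and C5-C3 drops to a single bond. The new heterocycle has five members as drawn, made of C1, N9, O7, C3 and C5. The methyl group and the aldehyde group each stay on the carbon they started on.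

That leaves the things the drawings cannot tell. How high is the climb? Where along the way does the top of it lie? Do the carbon-carbon bond and the carbon-oxygen bond close as a pair, or does one of them go on its own while the other waits?

Two conventions are needed to follow the path. For the energies, the level is B3LYP-D3(BJ)/def2-SVP in the gas phase and the energies are given in electronic energy, unless something else is named; a barrier is counted from the complex of the two partners. For the bonding, the bond orders are of Wiberg's kind, in the IAO basis and the charges are IAO charges.

Begin at the reactant end and look at the two gaps that have to close, the one between C1 and C5 and the one between O7 and C3. In the calculation, at 2% of the stretch of the path in which the bonds change the electronic energy at B3LYP-D3(BJ)/def2-SVP in the gas phase is 8.0 kcal/mol above the complex of the two partners, with C1-C5 at 2.63 Å (bond order 0.04), O7-C3 at 2.52 Å (0.07).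

The next thing to ask is where the top of the hill is. On that, the transition state lies at 40% of the stretch of the path in which the bonds change. The reacting atoms there form a ring of five atoms, and the aldehyde's carbonyl group is s-trans to the reacting C5-C3 double bond. The height of the saddle point comes out as a 15.4 kcal/mol barrier in electronic energy above the complex of the two partners at B3LYP-D3(BJ)/def2-SVP in the gas phase. A second functional on the same geometries gives a 17.6 kcal/mol barrier in electronic energy above the complex of the two partners at ωB97M-V/def2-TZVP//B3LYP-D3(BJ)/def2-SVP in the gas phase.

Now move on past the top toward the product and look at the same two contacts again, along with the energy. The computed path shows that at 73% of the stretch of the path in which the bonds change the electronic energy at B3LYP-D3(BJ)/def2-SVP in the gas phase is 1.2 kcal/mol above the complex of the two partners, with C1-C5 at 1.87 Å (bond order 0.73), O7-C3 at 1.84 Å (0.65).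

What remains is the question of the pair of new bonds: one and then the other, or both as a pair? Followed from one end to the other, along the path C1-C5 and O7-C3 change together.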